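Start with what hangs on the reacting carbons in `[F:5][C:8][F:2].FC(F)(F)c1ccc([C:4]#[C:3]c2ccccc2)cc1>>FC(F)(F)c1ccc([C:4]2=[C:3](c3ccccc3)[C@@:8]2([F:5])[F:2])cc1`. On the left, C8 carries F5 and F2 and nothing else. C4 and C3 carry no hydrogen either: they are the two ends of a triple bond, and each has a benzene ring on it. The ring on C4 has a trifluoromethyl group para to the alkyne. That group is bonded to the ring, and it sits on none of the reacting carbons. The ring on C3 is a plain phenyl group. The two aryl groups differ, so C4 and C3 are two different carbons as drawn, and this alkyne has two distinct ends.

The step drawn here, read from left to right, is an addition of a singlet carbene to an alkyne (a cyclopropene forms).

Now the bookkeeping, from the side of the carbene. C8 starts with two bonds, to F5 and F2, and ends with four. The two new ones are C8-C4 and C8-C3, and both reach the same carbene carbon from the two ends of one triple bond. Two bonds form, and no bond breaks. C4-C3 is drawn as a triple bond on the left and as a double bond on the right, and those two carbons stay joined. F5 and F2 stay on C8, each drawn with a single bond on both sides of the arrow.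

The product is a cyclopropene, and its ring has three members. The atoms of that ring are C8, C4 and C3. C8 is the ring carbon that holds the two fluorines, and the double bond of the ring runs between C4 and C3. In the product, C4 holds its substituted benzene ring, C3 and C8. C3 holds its phenyl group, C4 and C8. The aryl groups stay on the carbons that held them in the alkyne. The trifluoromethyl group and both benzene rings are drawn alike on the two sides of the arrow. C8-C4 and C8-C3 are two different bonds as drawn, each ending at a carbon with its own aryl group.

At B3LYP-D3(BJ)/def2-SVP in the gas phase: electronic energies, counted from the complex of the two partners; a bond's progress is the share made of its change in Wiberg bond order between the path's two ends. The step has a barrier of 6.0 kcal/mol and a reaction energy of -52.3 kcal/mol. The saddle point has C8-C4 at 2.52 Å (bond order 0.21) and C8-C3 at 2.10 Å (bond order 0.31). At the saddle point the two forming bonds have come 26% of their way on the mean; its class, 112 steps computed alike, has a median of 25%, with eight of ten from 19% to 36%: this step lies inside that span. Up to a reaction energy of -65.7 kcal/mol, their median, these steps make up the more downhill half, with saddle points at a median of 25%; the other half at 28%: in this class the bonds have come less far at the saddle points of the more downhill steps; this step is of the less downhill half. Its class beside two others computed alike, in the order of their median reaction energies; each gives that median and the median of how far the bonds have come at the saddle points: this step's own class, 112 steps: -65.7 kcal/mol, 25%; 180 steps of the kind a 4 pi electrocyclic ring closure of a pentadienyl cation: -21.1 kcal/mol, 29%; 59 steps of the kind a retro-Diels-Alder loss of carbon dioxide from the bicyclic adduct of a 2-pyrone and an alkene: -8.5 kcal/mol, 54%. A next step of this step's class has 11 points to allow for around the class's median: eight of ten or more of its steps keep within that; less far the more downhill that next step is.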